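A methyl group sits on one of the two ring carbons next to the carbonyl carbon. The other ring carbon next to it is a bare methylene, and a bromine sits on the ring double bond, on the carbon beside that methylene. The ring as drawn has five members. With labels on the reacting atoms, the step reads `C[C@@H:2]1[CH:6]=[C:1](Br)[CH2:4][C:8]1=[O:7]>>C/[CH:2]=[CH:6]/[C:1](Br)=[CH2:4].[C-:8]#[O+:7]`.

As drawn, from left to right, this step is a cheletropic loss of carbon monoxide from a cyclic ketone to a diene.

What must happen to the bonds can be read off the two sides. C2-C8 and C4-C8 break, so C8 leaves the ring with O7, and C2, C6, C1 and C4 stay behind as an open chain. C2-C6 rises to a double bond and C1-C4 rises to a double bond. C6-C1 drops to a single bond. C8-O7 is drawn double on the left and triple on the right, where the carbon carries a formal minus charge and the oxygen a formal plus charge. The methyl group stays on C2 and the bromine stays on C1.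

What should such a step cost? The forecaster reasoned that two single bonds must be loosened before the new diene conjugation pays anything back. It judged the step costly on that account.

Should the two bonds to C8 behave alike? The forecaster argued that they would be unequal. It reasoned that radical or allylic character would be better stabilised at the methyl-bearing C2 than at the bare methylene C4. It expected C2-C8 to stretch ahead of C4-C8, with both bonds still partly intact at the transition state.

What shape should the path have? The forecaster pictured a single transition state, and it expected one stage with no intermediate on the way.

Where on the path should the transition state come? The forecaster assumed a roughly thermoneutral step. It reasoned that the ring would have to open substantially before the carbon monoxide could go free, and it expected the transition state near the middle of the path.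

The path itself comes next, and two conventions go with it. The level is B3LYP-D3(BJ)/def2-SVP in the gas phase and the energies are given in electronic energy, unless something else is named; a barrier is counted from the minimum at the reactant end of the path. The bond orders are of Wiberg's kind, in the IAO basis and the charges are IAO charges.

Where, then, does the transition state lie? The atoms to look at are C2, C4 and C8, and the place to look is the top of the climb. 51% into the stretch of the path in which the bonds change, the electronic energy at B3LYP-D3(BJ)/def2-SVP in the gas phase stands at 51.5 kcal/mol above the minimum at the reactant end of the path; C2-C8 is 2.12 Å long (bond order 0.41), C4-C8 is 2.08 Å long (0.44).

And the saddle point itself? The transition state lies at 52% of the stretch of the path in which the bonds change. The blind forecast that the transition state would be central holds: judged by how far the bond changes have come, the transition state is central.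

How high is that saddle point? Counted along the path, the climb comes out as a 51.5 kcal/mol barrier in electronic energy above the minimum at the reactant end of the path at B3LYP-D3(BJ)/def2-SVP in the gas phase. Beside it stands a 54.1 kcal/mol barrier in electronic energy above the minimum at the reactant end of the path at ωB97M-V/def2-TZVP//B3LYP-D3(BJ)/def2-SVP in the gas phase. As for the height of the climb, the blind forecast of 45.0 kcal/mol for the barrier in electronic energy above the minimum at the reactant end of the path at B3LYP-D3(BJ)/def2-SVP in the gas phase was 6.5 kcal/mol too low.

What of the sequence of the two bonds to the carbonyl carbon? The measure to use is the place on the path where each bond has gone through its midpoint. C2-C8 is half changed at 47% of the stretch of the path in which the bonds change, and C4-C8 is half changed at 48% of that stretch. The saddle point offers a second place to compare them. C2-C8 and C4-C8 are about equally far along at the transition state. Concerning the sequence, the blind forecast that C2-C8 would change before C4-C8 along the path stays open: the calculation does not settle it.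

In how many stages does the path run? The forecast that the path would run in one stage holds: along the path the bonds change in one stage.

What remains of the two bonds to C8 towards the far side of the stretch? The same three atoms are the ones to watch, now with the carbonyl carbon and its oxygen moving off from the chain of four carbons. 98% into the stretch of the path in which the bonds change, the electronic energy at B3LYP-D3(BJ)/def2-SVP in the gas phase stands at 35.4 kcal/mol above the minimum at the reactant end of the path; C2-C8 is 2.62 Å long (bond order 0.06), C4-C8 is 2.67 Å long (0.06). At 98% of that stretch the path is not yet at its end: the energy there lies 8.4 kcal/mol above the minimum at the product end of the path. The calculation gives a reaction energy of 27.0 kcal/mol in electronic energy between the minima at the two ends of the path at B3LYP-D3(BJ)/def2-SVP in the gas phase. At this level, the step is more uphill in electronic energy than the roughly thermoneutral one that the forecaster assumed.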